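What can you say about this barrier before anything is computed for this molecule? Start with the drawings. The reactant is `N[c:4]1[n:1][nH][c:8](O)[cH:3]1`, a ring of five atoms that holds two neighbouring nitrogens, with an amino group on C4 and a hydroxy group on C8. The product is `N[C:4]1=[CH:3][C:8]2(O)N[N:1]12`, and in it two small rings are fused. Which bond is new? C8-N1 forms, across the ring, and it is the one new bond of the step. What closes with it? N1, C8 and the nitrogen that carries hydrogen now make a ring of three atoms, while N1, C4, C3 and C8 make a ring of four. The drawing of the product also places the double bond between C4 and C3.

You have the bond changes, so you can look for relatives of this reaction. What makes them relatives?

What makes these reactions one class: C8-N1 forms, and C8-C3 and C4-C3 and C4-N1 change their bond order; one reactant molecule; the RGD1 data set, computed anew at B3LYP-D3(BJ)/def2-SVP. Nothing else is shared by rule. The numbers of the class are counted over the 43 reactions of this class from the RGD1 data set that we have computed anew, each with a path of our own that joins its two ends.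

Begin with geometry. How far apart are the two atoms of the new bond at the saddle points of these relatives? Across them the calculations give a median C8-N1 length of 1.88 Å at the transition states of the class, with a 10th-percentile C8-N1 length of 1.82 Å. What does that say for our molecule? For the new bond, the class card's estimate of 1.88 Å for C8-N1 at the transition state, made without this reaction, came out 0.09 Å too long. The optimised saddle point of our own reaction has C8-N1 measuring 1.79 Å at the transition state. And where along the path does it lie? In the calculation, the transition state is central.

Now the energies, and you need a convention for them: barriers are counted from the minimum at the reactant end of the path; unless something else is named they are given in electronic energy, in the gas phase, at ωB97M-V/def2-TZVP//B3LYP-D3(BJ)/def2-SVP.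

How high do the relatives lie? Their barriers come with a median barrier of the class of 95.5 kcal/mol in electronic energy above the minimum at the reactant end of the path. That median is your anchor. How wide is the spread around it? At one end you find a 10th-percentile barrier of the class of 81.3 kcal/mol. At the other end stands a 90th-percentile barrier of the class of 104.3 kcal/mol.

What did this procedure give for our molecule? Here the class card's estimate of 95.5 kcal/mol for the barrier in electronic energy above the minimum at the reactant end of the path at ωB97M-V/def2-TZVP//B3LYP-D3(BJ)/def2-SVP in the gas phase, made without this reaction, came out 15.3 kcal/mol too high. How good is such an estimate when it is tested on the relatives themselves? The test yields a mean absolute error of 6.6 kcal/mol for the card's own estimate of the barrier in electronic energy (the median of the other members), each member left out in turn. As a count, for 23% of the members the left-out estimate lies within two kcal/mol of the calculated barrier.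

Last comes what the molecule itself shows once its own path is followed. How do the two ends of the path compare? Between reactant and fused product the computed path has a reaction energy of 70.3 kcal/mol in electronic energy between the minima at the two ends of the path at ωB97M-V/def2-TZVP//B3LYP-D3(BJ)/def2-SVP in the gas phase. And the climb to the saddle point comes out as a barrier of 80.2 kcal/mol in electronic energy above the minimum at the reactant end of the path at ωB97M-V/def2-TZVP//B3LYP-D3(BJ)/def2-SVP in the gas phase.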